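Which bonds have to be made and broken in `COC(=O)[CH:9]=[N+:1]=[N-:5].C[CH:3]=[S:7]>>COC(=O)[C@H:9]1[N:1]=[N:5][C@H:3](C)[S:7]1`? Read the labels with me. C9-S7 forms and N5-C3 forms. S7-C3 drops to a single bond, and C9-N1 drops to a single bond. C9 carries the ester group, C3 carries the methyl group, and the new ring holds five atoms: C9, N1, N5, C3 and S7.

The step drawn here, read from left to right, is a 1,3-dipolar cycloaddition of a diazo compound to a thiocarbonyl group.

Now you can ask how high the barrier of this step is. One saddle point, yes, but which number do you quote? In which kind of energy, and counted from where? We need a convention to begin with.

The level is ωB97M-V/def2-TZVP//B3LYP-D3(BJ)/def2-SVP in the gas phase and the energies are given in electronic energy, unless something else is named; a barrier is counted from the separated molecules.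

Start with the bare electronic energy: the calculation gives an 8.3 kcal/mol barrier in electronic energy above the separated molecules at ωB97M-V/def2-TZVP//B3LYP-D3(BJ)/def2-SVP in the gas phase. Next on the ladder is zero-point energy, and with it you have a 9.8 kcal/mol barrier in electronic energy with zero-point energy above the separated molecules at ωB97M-V/def2-TZVP//B3LYP-D3(BJ)/def2-SVP in the gas phase. What about enthalpy? Here you find a 9.2 kcal/mol barrier in enthalpy above the separated molecules at ωB97M-V/def2-TZVP//B3LYP-D3(BJ)/def2-SVP in the gas phase. Then comes free energy, with a 22.2 kcal/mol barrier in free energy (harmonic, 1 atm) above the separated molecules at ωB97M-V/def2-TZVP//B3LYP-D3(BJ)/def2-SVP in the gas phase.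

What happens to the low modes? The treatment after Grimme gives each vibration an entropy between that of a harmonic oscillator and that of a free rotor, closer to the rotor the softer the vibration, while zero-point energy and enthalpy stay harmonic. Use that treatment and you read a 22.8 kcal/mol barrier in free energy (low modes after Grimme, 1 atm) above the separated molecules at ωB97M-V/def2-TZVP//B3LYP-D3(BJ)/def2-SVP in the gas phase.

One switch remains, the standard state. With it changed, the harmonic treatment comes to a 20.3 kcal/mol barrier in free energy (harmonic, 1 M) above the separated molecules at ωB97M-V/def2-TZVP//B3LYP-D3(BJ)/def2-SVP in the gas phase. The treatment of low modes, on that same standard state, comes to a 20.9 kcal/mol barrier in free energy (low modes after Grimme, 1 M) above the separated molecules at ωB97M-V/def2-TZVP//B3LYP-D3(BJ)/def2-SVP in the gas phase.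

Now move the zero itself. The two partners also form a complex, and you can count from there. For the same saddle point you then have a 12.2 kcal/mol barrier in electronic energy above the complex of the two partners at ωB97M-V/def2-TZVP//B3LYP-D3(BJ)/def2-SVP in the gas phase. Stay on that zero and turn to free energy, and the count shows a 15.2 kcal/mol barrier in free energy (harmonic, 1 M) above the complex of the two partners at ωB97M-V/def2-TZVP//B3LYP-D3(BJ)/def2-SVP in the gas phase.

How far apart do the two zeros lie? Counted from the complex of the two partners the barrier in electronic energy at B3LYP-D3(BJ)/def2-SVP in the gas phase is 6.9 kcal/mol higher than counted from the separated molecules. One caution: in a basis of this size each partner borrows the other's basis functions once the two are close, which lowers the complex and the transition state by a few kcal/mol against the separated molecules (basis-set superposition).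

And where does the step lead? The step ends with a reaction energy in electronic energy between the minima at the two ends of the path at ωB97M-V/def2-TZVP//B3LYP-D3(BJ)/def2-SVP in the gas phase that comes to -26.4 kcal/mol. The calculation also shows a reaction energy in electronic energy between the minima at the two ends of the path at B3LYP-D3(BJ)/def2-SVP in the gas phase that comes to -17.6 kcal/mol.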